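Bonds to make in `O=C/[CH:1]=[CH:9]/[CH:8]=[CH:3]/COC[CH:7]=[CH2:4]>>O=C[C@H:1]1[CH2:4][C@@H:7]2COC[C@H:3]2[CH:8]=[CH:9]1`: C3-C7 and C1-C4. As drawn, no bond breaks outright: C9-C1, C3-C8 and C7-C4 each drop to a single bond, and C8-C9 rises to a double bond. The step drawn here, read from left to right, is an intramolecular Diels-Alder reaction. C1 carries the carbonyl group, and C3 and C7 are tied to each other through a chain of methylene, oxygen, methylene. The product has a six-membered all-carbon ring fused to a five-membered ring that holds the oxygen. At the saddle point the ring fusion is trans, and the carbonyl group on C1 is s-trans, with its oxygen on the side of its bond to C1 away from the double bond C9-C1.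

Note to self: one saddle point, several numbers that all count as its barrier, and each is useless to me without its label. How high is the saddle point above the reactant? How far does that height move from one kind of energy to the next? And where does the step end?

The convention for everything below: unless the sentence names something else, read every energy as electronic energy at ωB97M-V/def2-TZVP on geometries from B3LYP-D3(BJ)/def2-SVP in the gas phase and every barrier as measured from the reactant at its lowest located minimum. Starting from the bare electronic energy, the calculation gives a barrier of 26.7 kcal/mol at ωB97M-V/def2-TZVP//B3LYP-D3(BJ)/def2-SVP in the gas phase, in electronic energy, above the reactant at its lowest located minimum.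

Zero-point energy is the next rung on the ladder. With it included, the step has a barrier of 27.6 kcal/mol at ωB97M-V/def2-TZVP//B3LYP-D3(BJ)/def2-SVP in the gas phase, in electronic energy with zero-point energy, above the reactant at its lowest located minimum. At B3LYP-D3(BJ)/def2-SVP in the gas phase, electronic energy with zero-point energy in place of electronic energy moves the barrier, counted from the reactant at its lowest located minimum, by 0.9 kcal/mol: the two values count as about the same.

Enthalpy comes next, and here the step shows a barrier of 26.3 kcal/mol at ωB97M-V/def2-TZVP//B3LYP-D3(BJ)/def2-SVP in the gas phase, in enthalpy, above the reactant at its lowest located minimum. At B3LYP-D3(BJ)/def2-SVP in the gas phase, enthalpy in place of electronic energy moves the barrier, counted from the reactant at its lowest located minimum, by 0.4 kcal/mol: the two values count as about the same.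

Now free energy. The free energy of activation is the difference in Gibbs free energy between the transition state and the reactant, the quantity that enters the rate constant of the step. The harmonic treatment comes in with a barrier of 30.6 kcal/mol at ωB97M-V/def2-TZVP//B3LYP-D3(BJ)/def2-SVP in the gas phase, in free energy (harmonic, 1 atm), above the reactant at its lowest located minimum. At B3LYP-D3(BJ)/def2-SVP in the gas phase, free energy (harmonic, 1 atm) in place of electronic energy raises the barrier, counted from the reactant at its lowest located minimum, by 3.9 kcal/mol.

The treatment of the low modes is the next thing to vary. Handled that way, the step has a barrier of 29.6 kcal/mol at ωB97M-V/def2-TZVP//B3LYP-D3(BJ)/def2-SVP in the gas phase, in free energy (low modes after Grimme, 1 atm), above the reactant at its lowest located minimum. At B3LYP-D3(BJ)/def2-SVP in the gas phase, free energy (low modes after Grimme, 1 atm) in place of electronic energy raises the barrier, counted from the reactant at its lowest located minimum, by 2.9 kcal/mol.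

The standard state is the final rung, and both free energies get written down once more for the other one. The harmonic version stands at a barrier of 30.6 kcal/mol at ωB97M-V/def2-TZVP//B3LYP-D3(BJ)/def2-SVP in the gas phase, in free energy (harmonic, 1 M), above the reactant at its lowest located minimum. The low-mode version stands at a barrier of 29.6 kcal/mol at ωB97M-V/def2-TZVP//B3LYP-D3(BJ)/def2-SVP in the gas phase, in free energy (low modes after Grimme, 1 M), above the reactant at its lowest located minimum.

That leaves the far end of the path, the fused product `O=C[C@@H]1C=C[C@@H]2COC[C@H]2C1`. The step has a reaction energy of -30.1 kcal/mol at B3LYP-D3(BJ)/def2-SVP in the gas phase, in electronic energy, between the minima at the two ends of the path. The step also has a reaction energy of -35.5 kcal/mol at ωB97M-V/def2-TZVP//B3LYP-D3(BJ)/def2-SVP in the gas phase, in electronic energy, between the minima at the two ends of the path.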